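What can anyone know of this step from the drawing alone? The forecaster could see the two structures and the bonds that change, and it could see no number of the calculation. The step as drawn is `COC/[N:1]=[CH:8]/[N:6](C)[C:7](C)=O>>COC[N:1](/[CH:8]=[N:6]/C)[C:7](C)=O`. The step drawn here, read from left to right, is a 1,3-shift of an acyl group between the two nitrogens of an amidine.

What do the structures offer? On the left, C7, the carbonyl carbon of the acetyl group, is bonded to N6, and N6 also carries a methyl group. N1 carries the methoxymethyl group and is double-bonded to C8. On the right, C7 is bonded to N1, and C8 is double-bonded to N6. C7-N1 forms and C7-N6 breaks, while N6-C8 rises to a double bond and C8-N1 drops to a single bond.

Where along the path should the saddle point lie? The forecaster reasoned that reactant and product were near mirror images in bonding terms. It thought the methoxymethyl and methyl groups merely traded places relative to the acetyl group. The transition state would then stand roughly midway between the two minima.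

How high should the pass be? The forecaster pictured C7 in a pseudo-tetrahedral geometry with two partial bonds to nitrogen. It expected the amidine conjugation to be interrupted while the acyl group was in transit. The forecaster thought the carbonyl oxygen and the nitrogen lone pairs would give that centre some help, and it expected a barrier that would weigh both effects.

And how long should the two partial bonds be? Both should be clearly stretched at the saddle point. The forecaster reasoned that C7-N6 would stay marginally shorter than C7-N1 because N1 would be slightly less nucleophilic.

So what does the calculation say of the energy? Barriers are counted from the minimum at the reactant end of the path; unless something else is named they are given in electronic energy, in the gas phase, at ωB97M-V/def2-TZVP//B3LYP-D3(BJ)/def2-SVP. The two ends of the path are separated by a reaction energy of -1.0 kcal/mol in electronic energy between the minima at the two ends of the path at ωB97M-V/def2-TZVP//B3LYP-D3(BJ)/def2-SVP in the gas phase. The pass between them comes out as a barrier in electronic energy above the minimum at the reactant end of the path at ωB97M-V/def2-TZVP//B3LYP-D3(BJ)/def2-SVP in the gas phase that comes to 36.4 kcal/mol. The blind forecast of 28.0 kcal/mol for the barrier in electronic energy above the minimum at the reactant end of the path at ωB97M-V/def2-TZVP//B3LYP-D3(BJ)/def2-SVP in the gas phase lies 8.4 kcal/mol under the calculated value.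

Is the structure at the top a true saddle point? The optimised geometry has a single imaginary frequency of 308i cm-1. What, then, of the forming bond? The path ends at a C7-N1 distance of 1.41 Å at the product end of the path, and the saddle point has a C7-N1 distance of 1.77 Å at the transition state. The forecast of 1.98 Å for C7-N1 is 0.21 Å longer than the calculated value.

The breaking bond needs the same two questions. The path starts from a C7-N6 distance of 1.41 Å at the reactant end of the path, and the saddle point has a C7-N6 distance of 1.73 Å at the transition state. The forecast of 1.92 Å for C7-N6 is 0.19 Å longer than the calculated value. Set side by side, C7-N6 at the transition state, 1.73 Å, is shorter than C7-N1, 1.77 Å.

Lengths alone leave open how far each bond has come, and that needs bond orders. The charges are IAO charges and the bond orders are of Wiberg's kind, in the IAO basis, at B3LYP-D3(BJ)/def2-SVP. The saddle point carries C7-N1 with a bond order of 0.55 at the transition state and C7-N6 with a bond order of 0.58. Inside the amidine, the calculation has N6-C8 with a bond order of 1.49 and C8-N1 with a bond order of 1.42. Both bonds have partial double-bond character, so the guess that the amidine conjugation would be interrupted does not hold. Measured against the two ends of the path, C7-N1 has made 50% of its change in bond order, and C7-N6 has made 47% of its change in bond order. The structure has a synchronicity of 0.97 at the transition state. The blind forecast that the transition state would be central holds: the saddle point is central.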